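The reaction as drawn is `c1cc2c(c(Nc3nc(N4CC[C@H]([OH:1])C4)nc4ccccc34)c1)CCCC2.CC(C)[C:4](=O)[n+:8]1ccc(N2CCCC2)cc1.CC(=O)[O-:2]>>CC(C)[C:4](=O)[O:1][C@H]1CCN(c2nc(Nc3cccc4c3CCCC4)c3ccccc3n2)C1.CC(=O)[OH:2].c1c[n:8]ccc1N1CCCC1`. The drawing shows an acyl transfer from an acyl pyridinium ion to an alcohol, with a carboxylate taking the proton. The substrate has a saturated five-membered ring with one nitrogen, and one carbon of that ring bears the hydroxyl group. That group consists of O1 and H1. In the isobutyryl pyrrolidinopyridinium, the carbonyl carbon C4 bears an isopropyl group and is bonded to the ring nitrogen N8, which carries the formal positive charge. The acetate carries the negative charge on O2. In the products, C4 is bonded to O1 in an ester, O2 bears the former H1 in acetic acid, and N8 is the neutral ring nitrogen of the pyrrolidinopyridine. O1-C4 forms and H1-O2 forms, while C4-N8 breaks and O1-H1 breaks.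

The forecaster reasoned that acetate would be a very strong base in the gas phase. The forecaster expected proton transfer to be advanced at the transition state, with H1-O2 close to the length of an ordinary hydroxyl bond. It reasoned that O1 would thereby acquire alkoxide character as it reached the carbonyl. The forecaster judged C4 a strong electrophile, and it expected that carbon and the alkoxide-like oxygen to bring O1-C4 close to a tetrahedral arrangement at the saddle point. The forecaster pictured the reactants as a tight ion pair. It reasoned that the barrier would have to pay for partly breaking that contact and for bending the carbonyl out of conjugation with the ring. The forecaster assumed that charge neutralisation would help against this cost.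

The neural network potential OrbMol v2 gave the structures and energies. The potential aims to copy ωB97M-V with def2-TZVPD. Electronic energies were corrected by a small network trained on related steps at the potential's target DFT level. The zero is the starting minimum, with gas-phase electronic energy; at the reactant end the molecules form one complex. The calculation yields an 11.5 kcal/mol barrier. The blind forecast of 9.0 kcal/mol for the barrier lies 2.5 kcal/mol under the calculated value. Overall the step comes out at a -22.5 kcal/mol reaction energy from one end of the path to the other, the products lying together as one complex. Just one starting conformer and arrangement of the partners was followed.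

Now the geometry. The bond orders are of Wiberg's kind, by GFN2-xTB. At the acyl carbon, the bond to the pyridine nitrogen shows C4-N8 at 1.48 Å in the path's first minimum and C4-N8 at 1.52 Å in the transition structure. The transition state also carries a bond order of 0.85 for C4-N8. At the hydroxyl oxygen, the computed structures show O1-H1 measuring 1.00 Å in the path's first minimum and O1-H1 at 1.27 Å in the transition state. The transition state has a bond order of 0.33 for O1-H1.

The new linkage between the two organic partners comes next, with a bond order of 0.20 for O1-C4. The optimised structures show O1-C4 measuring 1.34 Å at the product end of the path, set beside an O1-C4 length of 2.17 Å at the saddle. The guess of 1.72 Å for O1-C4 is 0.45 Å shorter than the calculated value.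

The acetate oxygen remains, with a bond order of 0.50 for H1-O2. Its bond to the proton appears with H1-O2 measuring 0.99 Å in the path's last minimum, set beside H1-O2 of length 1.16 Å at the saddle point. The forecast of 1.12 Å for H1-O2 is 0.04 Å shorter than the calculated value. The electronic energies include no zero-point energy, and a hydrogen moves in this step. The drawing leaves out a hydrogen bond from the former H1 to a carbonyl oxygen, present at the end. The path ends with the pyridine off the carbon, and a shallow adduct in between cannot be ruled out at the reference level.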